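Student: My notes give several numbers for one saddle point, so how high is the barrier of this step?

Tutor: Look first at the drawing, `CC(C)/[CH:2]=[S+:8]/[O-:1].C[CH:6]=[CH2:5]>>CC(C)[C@@H:2]1[S:8][O:1][CH2:5][C@@H:6]1C`. On the left, C2 carries an isopropyl group and one hydrogen and is double-bonded to S8, and S8 carries O1, with the formal positive charge on S8 and the negative one on O1. In the alkene, C6 carries the methyl group and C5 is a methylene end. Two bonds form, C2-C6 and O1-C5. C2-S8 drops to a single bond, and C6-C5 drops to a single bond. The product holds a ring of five atoms: C2, S8, O1, C5 and C6. As drawn, from left to right, this step is a 1,3-dipolar cycloaddition of a sulfine (a thiocarbonyl oxide) to an alkene. The saddle point on this path is the endo one, its reacting atoms forming a ring of five atoms.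

How far does the saddle point stand above the separated molecules? Which number belongs to which kind of energy, and what happens to it when the level of theory changes?

To speak of any height at all we need a convention: unless something else is named, an energy here is an electronic energy at ωB97M-V/def2-TZVP on geometries from B3LYP-D3(BJ)/def2-SVP in the gas phase, and a barrier is counted from the separated molecules. In the calculation, the step has a barrier in electronic energy above the separated molecules at ωB97M-V/def2-TZVP//B3LYP-D3(BJ)/def2-SVP in the gas phase that comes to 22.4 kcal/mol. Zero-point energy is the opening correction, and the step then shows a barrier in electronic energy with zero-point energy above the separated molecules at ωB97M-V/def2-TZVP//B3LYP-D3(BJ)/def2-SVP in the gas phase that comes to 24.2 kcal/mol. The enthalpy of activation is the difference in enthalpy between the saddle point and the separated molecules. For this step the calculation finds a barrier in enthalpy above the separated molecules at ωB97M-V/def2-TZVP//B3LYP-D3(BJ)/def2-SVP in the gas phase that comes to 23.3 kcal/mol.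

Free energy brings two further choices, the treatment of the low modes and the standard state. Harmonic modes lead to a barrier in free energy (harmonic, 1 atm) above the separated molecules at ωB97M-V/def2-TZVP//B3LYP-D3(BJ)/def2-SVP in the gas phase that comes to 37.0 kcal/mol. The low-mode treatment leads to a barrier in free energy (low modes after Grimme, 1 atm) above the separated molecules at ωB97M-V/def2-TZVP//B3LYP-D3(BJ)/def2-SVP in the gas phase that comes to 37.3 kcal/mol. With the other standard state, the harmonic treatment leads to a barrier in free energy (harmonic, 1 M) above the separated molecules at ωB97M-V/def2-TZVP//B3LYP-D3(BJ)/def2-SVP in the gas phase that comes to 35.1 kcal/mol. There the low-mode treatment leads to a barrier in free energy (low modes after Grimme, 1 M) above the separated molecules at ωB97M-V/def2-TZVP//B3LYP-D3(BJ)/def2-SVP in the gas phase that comes to 35.4 kcal/mol.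

Now keep the geometries and change the level. On the geometries optimised at B3LYP-D3(BJ)/def2-SVP, the saddle point's and those of the minima on both sides, the barrier in electronic energy above the separated molecules in the gas phase comes to 11.3 kcal/mol at B3LYP-D3(BJ)/def2-SVP, 21.1 kcal/mol at B3LYP/6-31G(d), 18.6 kcal/mol at PBE0-D3(BJ)/def2-TZVP and 22.4 kcal/mol at ωB97M-V/def2-TZVP. Set against B3LYP-D3(BJ)/def2-SVP, B3LYP/6-31G(d)//B3LYP-D3(BJ)/def2-SVP raises the barrier, counted from the separated molecules, by 9.7 kcal/mol, both in electronic energy in the gas phase. Set against B3LYP-D3(BJ)/def2-SVP, PBE0-D3(BJ)/def2-TZVP//B3LYP-D3(BJ)/def2-SVP raises the barrier, counted from the separated molecules, by 7.3 kcal/mol, both in electronic energy in the gas phase.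

Now the end of the path. The step has a reaction energy in electronic energy between the minima at the two ends of the path at B3LYP-D3(BJ)/def2-SVP in the gas phase that comes to -32.7 kcal/mol. The step shows a reaction energy in electronic energy between the minima at the two ends of the path at ωB97M-V/def2-TZVP//B3LYP-D3(BJ)/def2-SVP in the gas phase that comes to -27.2 kcal/mol.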